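Every bond, every stereocentre and the whole side chain stay as they are on both sides of this step, and both ends are drawn alike. The molecule is `N[CH2:7][C@@H:5]1[CH2:3][CH2:4][C@H:8]([NH:2]C(=O)CN2CCCC[C@H](NC(=O)c3ccc(-c4ccccc4)cc3)C2=O)[CH2:1][CH2:6]1`. What happens here is a cyclohexane ring passing out of its chair. The ring in motion is C5-C6-C1-C8-C4-C3, a saturated carbocycle closed by the bond C3-C5. Behind both geometries and energies stands OrbMol v2 (a neural network potential).

C5 and C8 stand across the ring from each other, with C6 and C1 along one edge and C3 and C4 along the other. C5 carries C7, a methylene group ending in a free amino group. C8 carries N2, the nitrogen of an amide. Beyond N2, a carbonyl group and a methylene group lead to the nitrogen of a lactam ring. The carbon beside the lactam carbonyl bears another amide, and this amide ends in a biphenyl group. The remaining ring atoms, C1, C3, C4 and C6, are methylene groups carrying hydrogen alone.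

The drawing leaves several matters open. How do C7 and N2 stand on the ring at the start? What shape does the ring reach at the far end? How does its pucker change along the path? What does the crossing cost?

In the chair, C7 on C5 is equatorial and N2 on C8 is axial. The path starts from this chair, which need not be the lower one. The two minima are a chair and a twist-boat. The total pucker of the ring goes from 0.57 Å in the chair to 0.57 Å at the top of the barrier and to 0.78 Å in the twist-boat.

Barriers count from the first minimum, in gas-phase electronic energy, except where stated. From the chair, the ring crosses a barrier of 11.8 kcal/mol in electronic energy. The path was followed from one starting conformer. The same crossing costs 12.0 kcal/mol as the free energy of activation at 298 K (low modes after Grimme). The second minimum sits 5.8 kcal/mol above the first in electronic energy. In free energy at 298 K, the end minus the start is 5.8 kcal/mol. The twist-boat faces a return barrier of 6.0 kcal/mol in electronic energy. The potential approximates ωB97M-V in def2-TZVPD. Throughout the step, the amino arm and the amide arm ride on C5 and C8 as passengers. Other ways out of this chair, and the other chair, were not computed.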